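`CO[C:6]1=[C:1](OC)[C@H:4](C(C)C)[C:3]1=O`

The bonds to watch are C3-C4, C3-C6, C1-C4 and C6-C1, all of them in this drawing: `CO[C:6]1=[C:1](OC)[C@H:4](C(C)C)[C:3]1=O>>CO[C:6](/[C:1](OC)=[CH:4]/C(C)C)=[C:3]=O`. On the left is a four-membered ring with a ketone, two methoxy groups on its double bond and an isopropyl group on its one saturated carbon. C3-C4 breaks, and the ring is gone. C3-C6 rises to a double bond. C1-C4 rises to a double bond as well, while C6-C1 drops to a single bond. Reading the right-hand side as a chemist who has to draw it, C3 now carries only C6 and its oxygen. C4 keeps its isopropyl group and its hydrogen, but it is a stereocentre on the left and an alkene carbon on the right. The methoxy groups stay on C6 and C1.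

The step drawn here, read from left to right, is an electrocyclic ring opening of a cyclobutenone to a vinylketene.

Three things are open. How high is the climb to the saddle point? From which point on the energy scale is that climb counted? And does the figure stay put when the method is swapped on the same structures?

To put energies on this, the level is ωB97M-V/def2-TZVP//B3LYP-D3(BJ)/def2-SVP in the gas phase and the energies are given in electronic energy, unless something else is named; a barrier is counted from the reactant at its lowest located minimum. In the calculation, this step has a barrier in electronic energy above the reactant at its lowest located minimum at ωB97M-V/def2-TZVP//B3LYP-D3(BJ)/def2-SVP in the gas phase that comes to 31.1 kcal/mol.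

Only one molecule takes part in the drawn step, with no second partner to separate from. The path has a minimum at its reactant end, and that is a starting point of its own. This second count gives a barrier in electronic energy above the minimum at the reactant end of the path at ωB97M-V/def2-TZVP//B3LYP-D3(BJ)/def2-SVP in the gas phase that comes to 31.1 kcal/mol.

Now the method, with the structures left alone. Keeping the structures of the saddle point and of the minima on both sides as B3LYP-D3(BJ)/def2-SVP gave them, the barrier in electronic energy above the reactant at its lowest located minimum in the gas phase is 27.6 kcal/mol at B3LYP-D3(BJ)/def2-SVP, 31.6 kcal/mol at PBE0-D3(BJ)/def2-SVP, 34.0 kcal/mol at ωB97X-D/def2-SVP, 31.8 kcal/mol at ωB97X-D/def2-TZVP and 31.1 kcal/mol at ωB97M-V/def2-TZVP.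

Each of three methods can also be set against the one that supplied the geometries. In the first comparison, going from B3LYP-D3(BJ)/def2-SVP to PBE0-D3(BJ)/def2-SVP//B3LYP-D3(BJ)/def2-SVP, in electronic energy in the gas phase, raises the barrier, counted from the reactant at its lowest located minimum, by 4.0 kcal/mol. In the second comparison, going from B3LYP-D3(BJ)/def2-SVP to ωB97X-D/def2-SVP//B3LYP-D3(BJ)/def2-SVP, in electronic energy in the gas phase, raises the barrier, counted from the reactant at its lowest located minimum, by 6.4 kcal/mol. In the third comparison, going from B3LYP-D3(BJ)/def2-SVP to ωB97X-D/def2-TZVP//B3LYP-D3(BJ)/def2-SVP, in electronic energy in the gas phase, raises the barrier, counted from the reactant at its lowest located minimum, by 4.2 kcal/mol.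

Where does the step lead? The open chain lies at the end of the path. The step has a reaction energy in electronic energy between the minima at the two ends of the path at B3LYP-D3(BJ)/def2-SVP in the gas phase that comes to 19.0 kcal/mol. It also has a reaction energy in electronic energy between the minima at the two ends of the path at ωB97M-V/def2-TZVP//B3LYP-D3(BJ)/def2-SVP in the gas phase that comes to 20.2 kcal/mol.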